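`COC(=O)[CH:9]=[N+:2]=[N-:6].NC(=O)[CH:7]=[CH2:4]`

Student: What happens, bond by bond, when methyl diazoacetate adds to acrylamide, and how high is the hill?

Tutor: Start with the bonds. C9-C4 forms and N6-C7 forms; these are the two new bonds, and nothing is broken outright. The rest is a matter of bond order. C4-C7, the double bond of the alkene, drops to a single bond. C9-N2, drawn double in the diazo compound, drops to a single bond as well. Here are the two partners with their labels: `COC(=O)[CH:9]=[N+:2]=[N-:6]` and `NC(=O)[CH:7]=[CH2:4]`. C9 carries the ester group and is joined to N2, which bears the formal positive charge; N6 is the terminal nitrogen with the formal negative charge. In the alkene, C7 carries the amide group and C4 is the methylene end. The product is `COC(=O)[C@H:9]1[N:2]=[N:6][C@@H:7](C(N)=O)[CH2:4]1`, a ring of five atoms in which C9, N2, N6, C7 and C4 are linked in turn. At the transition state the reacting atoms form a ring of five atoms too.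

That leaves several things open. Does the path run through one stage or through several? Where on it does the transition state lie? How far has each of the new bonds come at a given place? And how high is the barrier?

Two conventions come in here, and then we can walk. On what the numbers mean, the charges are IAO charges and the bond orders are of Wiberg's kind, in the IAO basis. On the energies, barriers are counted from the complex of the two partners; unless something else is named they are given in electronic energy, in the gas phase, at B3LYP-D3(BJ)/def2-SVP.

On the shape of the path, the path has a single stage. Now look at the reactant end, at the two gaps that are to be closed, from C9 to C4 and from N6 to C7. In the calculation, 2% into the stretch of the path in which the bonds change, the electronic energy at B3LYP-D3(BJ)/def2-SVP in the gas phase stands at 8.9 kcal/mol above the complex of the two partners; C9-C4 is 2.63 Å long (bond order 0.06), N6-C7 is 2.59 Å long (0.05).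

Next, look for the top of the hill. According to the computed path, the transition state comes at 40% of the stretch of the path in which the bonds change, and judged by how far the bond changes have come, the transition state is early. The same two distances are what to watch there: 40% into the stretch of the path in which the bonds change, the electronic energy at B3LYP-D3(BJ)/def2-SVP in the gas phase stands at 19.5 kcal/mol above the complex of the two partners; C9-C4 is 2.18 Å long (bond order 0.39), N6-C7 is 2.23 Å long (0.32).

How does each new bond proceed from here? For the carbon-carbon bond, C9-C4 reaches half of its change at 47% of the stretch of the path in which the bonds change. For the nitrogen-carbon bond, N6-C7 reaches half of its change at 53% of that stretch.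

Then go on to the product end and look once again at the two lengths and their bond orders, now in a ring that is closing. There, 97% into the stretch of the path in which the bonds change, the electronic energy at B3LYP-D3(BJ)/def2-SVP in the gas phase stands at 13.6 kcal/mol below the complex of the two partners; C9-C4 is 1.58 Å long (bond order 0.95), N6-C7 is 1.64 Å long (0.89).

What remains is the height of the hill, your second question. The path's own top corresponds to a 19.5 kcal/mol barrier in electronic energy above the complex of the two partners at B3LYP-D3(BJ)/def2-SVP in the gas phase. With the energy recomputed on the same geometries, the calculation gives a 21.9 kcal/mol barrier in electronic energy above the complex of the two partners at ωB97M-V/def2-TZVP//B3LYP-D3(BJ)/def2-SVP in the gas phase.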